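How does this four-membered ring open, and how high is the barrier on the way?

Start with the reaction as drawn: `CO[C:2]1=[N:3][C@H:4](c2ccc(C)cc2)[CH2:7]1>>CO[C:2](/[N:3]=[CH:4]\c1ccc(C)cc1)=[CH2:7]`. The left side is a ring of three carbons and one nitrogen. C2 carries a methoxy group and is joined by a double bond to N3. C4 stands next to N3 and carries a para-tolyl group and one hydrogen. C7 is a methylene carbon with two hydrogens, and its two bonds to C4 and C2 close the ring.

Now go across to the right side atom by atom. The atoms are the same on both sides, so this is an isomerisation. Every hydrogen stays on its carbon: C4 keeps its one and C7 keeps its two. The methoxy group stays on C2, and the para-tolyl group stays on C4. What differs is the skeleton: the right side is an open chain running C7, C2, N3, C4, with no ring in it. The two ends of that chain are C7 and C4, the pair that were bonded on the left. C7-C4 breaks. The other ring neighbours stay connected, and what differs there is the bond order. C7-C2 rises to a double bond, and N3-C4 rises to a double bond. C2-N3 drops to a single bond. The right side therefore has two double bonds with the single bond C2-N3 between them, and C7 is now a terminal methylene carbon.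

C4 is a stereocentre on the left. On the right it is a doubly bonded carbon with one hydrogen, so that stereocentre is gone. The drawing gives a geometry at the double bond in its place, with the para-tolyl group and C2 on the same side of N3-C4.

What remains is the height of the barrier for this one step.

No structure was relaxed in a solvent: each number there rests on single points at the gas-phase geometries and is set against the gas phase; energies are electronic, at B3LYP-D3(BJ)/def2-SVP, the barrier counted from the minimum at the reactant end of the path; 0.5 kcal/mol or less counts as about the same.

For this opening of the ring the calculation finds a barrier of 36.3 kcal/mol in the gas phase.

In acetonitrile the conductor-like model raises the barrier by 0.1 kcal/mol and SMD raises it by 1.1 kcal/mol: the first counts as about the same as in the gas phase.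

In toluene the conductor-like model leaves the barrier unchanged to the tenth of a kcal/mol and SMD raises it by 1.1 kcal/mol: the first counts as about the same as in the gas phase.

Acetonitrile and toluene leave the barrier about where the other does, 0.1 kcal/mol apart, both in the conductor-like model.

Charges are IAO charges.

The labelled atoms are the ring atoms C2, N3, C4 and C7 of the reactant as drawn, and at them C7-C4 breaks, C7-C2 and N3-C4 rise to double bonds, and C2-N3 drops to a single bond.

Signs aside, the labelled atoms bear 0.14 e more charge at the transition state than at the reactant end of the path.

Take 100 steps computed alike whose labelled atoms bear over 0.10 e more charge, signs aside, at the transition state: acetonitrile in the conductor-like model lowers the barrier in 64 of them, leaves it about the same in 21 and raises it in 15; this step is among the 21 with about the same barrier; in SMD acetonitrile raises this step's barrier.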